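`CC(C)/[CH:9]=[S+:4]/[O-:7].C/[CH:2]=[CH:5]/C(F)(F)F>>CC(C)[C@H:9]1[S:4][O:7][C@@H:2](C)[C@@H:5]1C(F)(F)F`

`CC(C)/[CH:9]=[S+:4]/[O-:7].C/[CH:2]=[CH:5]/c1ccoc1>>CC(C)[C@@H:9]1[S:4][O:7][C@H:2](C)[C@H:5]1c1ccoc1`

Taken from left to right as drawn, the one reaction is a 1,3-dipolar cycloaddition of a sulfine (a thiocarbonyl oxide) to an alkene and so is the other.

The same sulfine stands on the left-hand side of the trifluoromethyl member and of the 3-furyl member: an isopropyl group on C9, a double bond between C9 and S4, and O7 bonded to S4, with a formal positive charge on S4 and a formal negative charge on O7. The other reactant in each member is an alkene, with a double bond between C2 and C5 and a methyl group on C2. The right-hand side of each member holds one molecule without formal charges, a five-membered ring that runs C9, S4, O7, C2, C5 and back to C9. Two bonds are new on the right-hand side: C9-C5 and O7-C2. Gone are the second bonds of the two double bonds: C9-S4 drops to a single bond, and C2-C5 drops to a single bond. The one group that is changed is the one on C5: a trifluoromethyl group in the trifluoromethyl member, and in the 3-furyl member a 3-furyl group, a five-membered oxygen ring joined through one of its carbons. On each side this group sits directly on C5, an atom whose bonds change: on the left-hand side an alkene carbon, on the right-hand side a ring carbon that carries the new bond C9-C5.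

The reaction energies compared are electronic ones, for the gas phase; right-hand side less left-hand side, taken between the separate, relaxed molecules of the two sides: that is either member's reaction energy; structures are not part of the comparison: reactants and products are those optimised at B3LYP-D3(BJ)/def2-SVP for both levels; lower means further towards the negative; at 1.0 kcal/mol or less apart, two reaction energies are too close to call.

The trifluoromethyl member has a reaction energy of -48.3 kcal/mol at B3LYP-D3(BJ)/def2-SVP, the 3-furyl member one of -43.0 kcal/mol: a difference of 5.3 kcal/mol, and the trifluoromethyl member lies lower.

The trifluoromethyl member's reaction energy at B3LYP-D3(BJ)/def2-TZVP amounts to -28.3 kcal/mol, the 3-furyl member's to -25.4 kcal/mol: a difference of 2.9 kcal/mol, and the trifluoromethyl member lies lower.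

The difference, the 3-furyl member's reaction energy less the trifluoromethyl member's, is itself a reaction energy: that of a formal exchange, the 3-furyl member's reaction run forwards and the trifluoromethyl member's run backwards.

The step from B3LYP-D3(BJ)/def2-SVP to B3LYP-D3(BJ)/def2-TZVP changes the reaction energy of the trifluoromethyl member by +20.0 kcal/mol and that of the 3-furyl member by +17.6 kcal/mol; the difference was +5.3 kcal/mol and becomes +2.9 kcal/mol: a change of 2.4 kcal/mol.

From 376 reactions of this class 480 pairs were formed and counted: a pair's difference changes by a median of 0.6 kcal/mol, against 18.3 kcal/mol for a reaction energy alone, both as sizes; in eight pairs out of ten the change is 1.5 kcal/mol or less; a lower member is named at B3LYP-D3(BJ)/def2-SVP in 374 pairs; at B3LYP-D3(BJ)/def2-TZVP that member stays lower in 329, gives way in 2, and the call is too close in 43; that count includes this pair.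

Looking ahead to the next pair of this class, take the difference as it stands at B3LYP-D3(BJ)/def2-SVP and use that value at B3LYP-D3(BJ)/def2-TZVP: eight pairs out of ten stay within 1.5 kcal/mol; the lower member stays the lower in 329 of 374 pairs that can be ranked; for a single reaction energy the median shift is 18.3 kcal/mol, two times the difference's 0.6 kcal/mol or more; the 1.5 kcal/mol reflects how the differences scatter, not how accurate either level is.

In this pair the difference changes by 2.4 kcal/mol, outside the rule's 1.5 kcal/mol; the trifluoromethyl member stays the lower member, at B3LYP-D3(BJ)/def2-SVP and at B3LYP-D3(BJ)/def2-TZVP.

How often such an estimate holds was counted on some computed cases of the class; for further cases it may hold less often.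

With the geometries unchanged, a better level, ωB97M-V/def2-TZVP, gives reaction energies of -39.1 kcal/mol for the trifluoromethyl member and -36.4 kcal/mol for the 3-furyl member.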